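`CC(C)/[CH:1]=[S+:5]/[O-:2].C[C:9](c1ncco1)=[CH2:6]>>CC(C)[C@@H:1]1[S:5][O:2][CH2:6][C@:9]1(C)c1ncco1`

`CC(C)/[CH:1]=[S+:5]/[O-:2].C[C:9](C1CC1)=[CH2:6]>>CC(C)[C@H:1]1[S:5][O:2][CH2:6][C@@:9]1(C)C1CC1`

The two reactions drawn here belong to one class: read from left to right, each is a 1,3-dipolar cycloaddition of a sulfine (a thiocarbonyl oxide) to an alkene.

The single change between the two structures is the group on C9, the alkene carbon that gains a bond to C1: an oxazol-2-yl ring in the oxazol-2-yl member, a cyclopropyl ring in the cyclopropyl member. The rest is drawn alike. The sulfine is the same molecule in both members: C1 carries an isopropyl group and a hydrogen and is doubly bonded to S5, which bears a formal positive charge, while O2, bonded to S5, bears a formal negative charge. In the alkene, C9 also carries a methyl group, and the double bond joins it to C6, a methylene end. Two bonds form in each reaction, C1-C9 and O2-C6. C1-S5 drops to a single bond, and C9-C6 drops to a single bond. Each product is a saturated five-membered ring, running C1, S5, O2, C6, C9 and back to C1, with neutral sulfur and oxygen. In that ring, C1 keeps its isopropyl group, and C9 holds the methyl group and the varied group on a drawn stereocentre.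

The geometries come from B3LYP-D3(BJ)/def2-SVP for both levels; gaps of 1.0 kcal/mol or less are left uncalled; the two barriers have one kind of zero: the separated molecules; every barrier below is an electronic energy in the gas phase.

At B3LYP-D3(BJ)/def2-SVP, the oxazol-2-yl member has a barrier of 6.4 kcal/mol and the cyclopropyl member one of 11.5 kcal/mol: the two lie 5.1 kcal/mol apart, and the oxazol-2-yl member has the lower barrier.

The oxazol-2-yl member's barrier stands at 18.4 kcal/mol and the cyclopropyl member's at 23.3 kcal/mol at ωB97M-V/def2-TZVP, a gap of 4.9 kcal/mol with the oxazol-2-yl member as the lower.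

Going from B3LYP-D3(BJ)/def2-SVP to ωB97M-V/def2-TZVP, the barrier of the oxazol-2-yl member moves by +12.0 kcal/mol, that of the cyclopropyl member by +11.8 kcal/mol; the gap between the two, counted as the cyclopropyl member's barrier less the oxazol-2-yl member's, changes from +5.1 kcal/mol to +4.9 kcal/mol, by 0.2 kcal/mol.

With 436 pairs of 356 reactions of this class counted, a single barrier moves by a median of 11.6 kcal/mol, the gap of a pair by a median of 0.7 kcal/mol, signs left aside; eight of ten gaps keep within 1.1 kcal/mol; the order that is called at B3LYP-D3(BJ)/def2-SVP, in 297 pairs, stands at ωB97M-V/def2-TZVP in 249, is turned round in none and is too close to call in 48; this pair is among those counted.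

For a further pair of this class, carry the gap over from B3LYP-D3(BJ)/def2-SVP to ωB97M-V/def2-TZVP unchanged and allow 1.1 kcal/mol, which covers eight cases of ten; against a gap's 0.7 kcal/mol, a barrier's own median move is 11.6 kcal/mol: twice as much or more; these numbers are on the change of level alone, not on how true either level is.

This pair's own move of the gap, 0.2 kcal/mol, lies within the 1.1 kcal/mol of eight in ten; the order of the two holds, with the oxazol-2-yl member the lower at B3LYP-D3(BJ)/def2-SVP as at ωB97M-V/def2-TZVP.

How often such an estimate holds was counted on some computed cases of the class; for further cases it may hold less often.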